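The forecaster had the two drawn reactants, the drawn product, the list of bonds that change, and the level and medium of the calculation. It had no geometry, no energy and no bond order. The reactants are trimethylamine, `CN(C)C`, and an alkene that carries an amino group on each of its two carbons, `N/C=C\N`. The product is the single molecule `C[C@@H](N)[C@@H](N)N(C)C`. With labels the whole step reads `C[N:5](C)[CH3:1].N/[CH:8]=[CH:7]\N>>C[N:5](C)[C@H:7](N)[C@H:8](N)[CH3:1]`.

Reading the drawings side by side gives the bookkeeping. C1 is one of the three methyl carbons on N5. C7 and C8 are the two alkene carbons. Between reactants and product, C1-C8 forms, N5-C7 forms and C1-N5 breaks. The four reacting atoms make a ring of four at the saddle point, so a methyl group and its nitrogen are added across the double bond in one step.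

The forecaster reasoned that the two amino groups should make both alkene carbons nucleophilic. It pictured C8 attacking the methyl carbon C1 in the manner of a substitution, with the amine nitrogen as the group that departs. It thought that C7 would take on positive character, and that N5 would capture it only afterwards. From this it expected the carbon-carbon contact to be the tighter of the two new contacts, and it expected the nitrogen-carbon contact to be the longer one.

On the height of the barrier, the forecaster argued that a neutral amine should be a poor leaving group from a methyl carbon. It also thought that a ring of four would give poor overlap, and that the alkene would offer N5 no welcoming site. It expected some gain in the product from trading a pi bond and a sigma bond for two sigma bonds, but it judged that this gain would do little for the saddle point. It expected both new bonds to be partly made and the old one partly broken, so it guessed a central transition state.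

Now the geometry. The calculation gives lengths of 2.46 Å for C1-C8 and 1.54 Å for N5-C7 and 1.97 Å for C1-N5 at the transition state. For the words that come next, charges are IAO charges and bond orders are Wiberg bond orders in the IAO basis, at B3LYP-D3(BJ)/def2-SVP on the data set's geometries. The calculation assigns a bond order of 0.84 for N5-C7 at the transition state and a bond order of 0.42 for C1-C8. On the methyl carbon's old bond it gives a bond order of 0.48 for C1-N5, and for the former double bond a bond order of 1.03 for C7-C8. On the two new bonds: N5-C7 is further along than C1-C8 at the transition state. As shares of change, N5-C7 stands at 84% of its change in bond order at the transition state, and C1-C8 stands at 41% of its change in bond order. Averaged over the ring, the three forming and breaking bonds have made 59% of their change in bond order on average. The charges found by the calculation are C1 with a charge of -0.35 e and C8 with a charge of -0.31 e.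

The next question is how high the saddle point stands. By convention, energies are given in electronic energy at B3LYP-D3/TZVP in the gas phase, unless something else is named, and a barrier is counted from the separate reactants, each as the data set optimised it on its own. Bond orders and charges are ours, at B3LYP-D3(BJ)/def2-SVP on the geometries of the RGD1 data set; the energies are that set's own, at B3LYP-D3/TZVP; the set assigned the saddle point to this reaction with a trained classifier, and it reports no path followed from it at a DFT level. The calculation gives a barrier in electronic energy at B3LYP-D3/TZVP in the gas phase (above the separate reactants, each as the data set optimised it on its own) that comes to 79.2 kcal/mol. For the balance of the two sides it gives a reaction energy in electronic energy at B3LYP-D3/TZVP in the gas phase (between the molecules of the two sides, each as the data set optimised it on its own) that comes to -17.3 kcal/mol. For the way back it gives a reverse barrier of 96.6 kcal/mol in electronic energy at B3LYP-D3/TZVP in the gas phase (above the product as the data set optimised it on its own).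

That leaves the verdicts, item by item. On the carbon-carbon contact: the blind forecast of 2.20 Å for C1-C8 at the transition state was 0.26 Å too short. On the nitrogen-carbon contact: the forecast of 2.40 Å for N5-C7 was 0.86 Å too long. On the height: the blind forecast of 58.0 kcal/mol for the barrier in electronic energy at B3LYP-D3/TZVP in the gas phase (above the separate reactants, each as the data set optimised it on its own) was 21.2 kcal/mol too low. On the look of the saddle point: the blind forecast that the transition state would be central holds: this is a central transition state.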